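At the reactant end of the path no bond has started to change, and the molecule stands as it does on the left of this reaction: `C[N:2](C)[C@:7]1(CC2CCC2)[N:3]=[N:4]1>>C[N:2](C)[C:7]CC1CCC1.[N:3]#[N:4]`.

As drawn, from left to right, this step is a loss of dinitrogen from a diazirine to a carbene.

What kind of ring does the reactant hold? It holds a three-membered ring of one carbon and two nitrogens, and the two nitrogens are joined to each other by a double bond. The ring atoms carry the labels C7, N3 and N4. Each of N3 and N4 is bonded to C7 and to the other nitrogen, and to nothing else.

What sits on the ring carbon? C7 bears no hydrogen. Beyond its two bonds within the ring, it has one bond to N2 and one to a methylene carbon. N2 is the nitrogen of a dimethylamino group: it carries two methyl groups and has C7 as its third neighbour.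

What lies behind the methylene carbon? The methylene group links C7 to a cyclobutyl group, a ring of four carbons. No bond of the methylene group or of the cyclobutyl group changes in the drawn reaction.

Which bonds change between the two ends? C7-N3 breaks and C7-N4 breaks in the same step. No new bond between two separate atoms is drawn. N3-N4, a double bond in the reactant, is a triple bond in the product `N#N`, and the two nitrogens leave as a separate molecule.

What remains at C7? The other product is `C[N:2](C)[C:7]CC1CCC1`. Here C7 has two neighbours, N2 and the methylene carbon, and it still bears no hydrogen. The link between N2 and C7 is drawn as a single bond on both sides of the arrow, and the two methyl groups stay on N2.

At B3LYP-D3(BJ)/def2-SVP in the gas phase: electronic energies, counted from the minimum at the reactant end of the path; a bond's progress is the share made of its change in Wiberg bond order between the path's two ends. The step has a barrier of 17.1 kcal/mol and a reaction energy of -16.5 kcal/mol. At the saddle point C7-N3 measures 1.97 Å (bond order 0.53) and C7-N4 measures 1.66 Å (bond order 0.74).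

On the mean the two breaking bonds have come 31% of their way at the saddle point; the 54 steps of its class computed alike show a median of 37%, eight of ten between 31% and 42%: this step lies at the lower edge of that span, within a point of its end. These steps split at their median reaction energy, +2.2 kcal/mol: the half with the lower reaction energies has its saddle points at a median of 35%, the other half at 41%: in this class the bonds have come less far at the saddle points of the steps with the lower reaction energies; this step is of the half with the lower reaction energies. Over 154 classes computed alike the classes' saddle points lie at a median of 26% in the most downhill third of the classes, by their median reaction energies (-108.0 kcal/mol to -35.0 kcal/mol), of 39% in the middle third and of 51% in the third at the uphill end (-10.0 kcal/mol to +38.3 kcal/mol); this step's class, at +2.2 kcal/mol, stands in the last third; for related steps textbooks know this direction, the more downhill the earlier the saddle point, as the Hammond postulate. A next step of this step's class has 6 points to allow for around the class's median: eight of ten or more of its steps keep within that; less far the lower that next step's reaction energy. At the more reliable ωB97M-V/def2-TZVP the median reaction energy for this step's class would be about -3 kcal/mol in place of +2.2 kcal/mol, so over half of the steps counted for it are downhill, not uphill.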